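How do the named atoms change their bonds in each of these two reactions, and what does the calculation say about the pair?

`C=[C:9]=[c:5]1[c:8](=O)[c:10]1=C>>C=[C:9]1[C:5](=[C:8]=O)[C:10]1=C` is the first reaction and `C[C@]1(O[CH3:1])[CH-:12][N@@H+:3]1C>>CC1([NH:3]C)O[CH2:1][CH2:12]1` is the second. Let us take the named atoms one molecule at a time, reading nothing but what the drawings give us.

Start with the first reaction. Its reactant is a ring of three carbons, and each ring carbon carries a double bond to an atom outside the ring. C5, C8 and C10 are the three corners. C8 is the carbonyl carbon, doubly bonded to the oxygen atom of the molecule. C10 carries a methylene end through its double bond. C5 is doubly bonded to C9, and C9 is the one labelled atom outside the ring. C9 has a second double bond, to another methylene end, which puts C9 at the centre of an allene unit. The four hydrogens of the molecule sit two and two on the methylene ends, and none of them stands on a labelled atom.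

Now look across the arrow. The product again has a ring of three carbons, but its corners are C5, C9 and C10. C9 and C10 each carry a methylene end through a double bond outside the ring. C8 stands outside the ring, doubly bonded to C5 on one side and to the oxygen on the other, and that arrangement is a ketene unit. To get there, C10-C9 forms, and the new bond brings C9 into the ring. C8-C10 breaks, and C8 leaves the ring. C5-C9 drops to a single bond and C8-C5 rises to a double bond. In the transition state the reacting atoms C5, C8, C9 and C10 make up a ring of four atoms. So one bond forms, one breaks and two change their order. At the end there is a ketene unit where a ring ketone stood, and the allene unit is gone. Both methylene ends arrive with their hydrogens in place, each on the carbon that carried it at the start.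

Now the second reaction. Its reactant also has a three-membered ring, but the corners are two carbons and one nitrogen. N3 is that nitrogen: it carries one hydrogen and one methyl group and has a formal plus charge. C12 is the ring carbon beside it, with one hydrogen and a formal minus charge. The third corner is an unlabelled carbon bonded to both N3 and C12, and it bears a methyl group and a methoxy group. C1 is the carbon of that methoxy group, and H1 is one of the three hydrogens on C1. The two charges stand on neighbouring ring atoms, and the molecule as a whole is neutral.

Across the arrow the three-membered ring has gone. In its place is a four-membered ring of the unlabelled carbon, the oxygen, C1 and C12. C1 and C12 each carry two hydrogens in the product. The unlabelled carbon keeps its methyl group and now bears a methylamino group, with N3 as its nitrogen outside the ring. N3 has lost its formal charge and so has C12. C1-H1 breaks and C12-H1 forms in the same step, and H1 passes from the methoxy carbon to the ring carbon. C1-C12 forms and closes the new ring. C12-N3 breaks and opens the old one. Here two bonds form and two break.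

The two reactions meet at several points. Each starts from a three-membered ring, each loses a bond of that ring, each makes a new ring bond, and each molecule has seven heavy atoms. They part at others. The first ring is all carbon and a ring of three comes out again; the second ring has a nitrogen in it and a ring of four comes out. The oxygen of the first reaction starts in a carbonyl group and ends in a ketene unit; the oxygen of the second stays an ether oxygen, first outside the ring and then inside it. Formal charges appear only in the second reactant.

With both lists of changing bonds in front of us, we can say that one or more of the bonds that form or break in the second reaction end at a hydrogen atom, in the first reaction none does; both start from one molecule and end as one; the two are paired because their electronic barriers lie within 5.0 kcal/mol, their heavy atoms within three, they share no molecule and are not of one class. Count the bonds to hydrogen off the first reactant and you reach four, all on the methylene ends. The second reactant has eleven: three on each of its three methyl carbons, counting the methoxy carbon C1, one on C12 and one on N3.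

All barriers here stand at ωB97M-V/def2-TZVP on geometries from B3LYP-D3(BJ)/def2-SVP in the gas phase; each barrier is counted from the minimum at the reactant end of the path. A frequency calculation at B3LYP-D3(BJ)/def2-SVP gives the zero-point and thermal terms; the temperature is 298.15 K. The barrier of the first reaction, kind by kind, in kcal/mol: 32.9 (electronic energy), 31.5 (with zero-point energy), 31.3 (enthalpy), 31.9 (free energy, harmonic, 1 atm), 32.0 (free energy, low modes after Grimme, 1 M). The barrier of the second reaction, kind by kind, in kcal/mol: 29.3 (electronic energy), 26.7 (with zero-point energy), 26.3 (enthalpy), 27.6 (free energy, harmonic, 1 atm), 27.3 (free energy, low modes after Grimme, 1 M). A move of the standard state from 1 atm to 1 M changes neither free-energy barrier: one species goes in and one saddle point comes out in each reaction. Apart from the standard state, the last step moves the first reaction's barrier by about 0.0 and the second's by about -0.3 kcal/mol: the low modes' treatment after Grimme.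

In electronic energy the first reaction's barrier is the higher by 3.6 kcal/mol, in free energy (low modes after Grimme, 1 M) by 4.7 kcal/mol: the gap has grown by 1.1 kcal/mol. Step by step, the first reaction's barrier less the second's changes by +1.2 with zero-point energy, by +0.2 on the way to enthalpy, by -0.7 on the way to free energy and by +0.4 kcal/mol in the last step: together +1.1 kcal/mol, from +3.6 kcal/mol in electronic energy to +4.7 kcal/mol in free energy (low modes after Grimme, 1 M); a plus raises the first reaction's barrier against the second's. No other step moves the gap as far as zero-point energy does; among pairs of this kind (a hydrogen at the changing bonds in one reaction alone; both from one molecule to one) drawn as this one is, computed alike, in which one step leads at all, it is that step in 74 of every 100; what zero-point energy gives, the step to free energy takes back in part. With zero-point energy the second reaction's barrier changes by -2.6 and the first reaction's by -1.4 kcal/mol: the lower step, by 1.2 kcal/mol, is the second reaction's.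

C1-H1 sits in the methoxy group of the second reaction's reactant, on the carbon bonded to the oxygen that hangs from the three-membered ring. Above 2,500 cm-1 the first reaction has four modes in the reactant and four at the saddle point, the second eleven and ten; in both the first count equals the number of bonds to hydrogen atoms; C1-H1, the one bond to hydrogen that breaks in the second reaction, stands beside one such mode that is missing at its saddle point; the first reaction has no bond to hydrogen that breaks and keeps every such mode. Between the stretches of the bonds to hydrogen and everything else in the two reactions, the first reaction's zero-point step has +0.1 from the modes above 2,500 cm-1 and -1.5 kcal/mol from all other modes together, the second's -4.6 and +2.0 kcal/mol: the part of the modes above 2,500 cm-1 is the lower in the second reaction, by 4.7 kcal/mol. Our pair has one hydrogen on the move, in the second reaction, and the zero-point step is the lower where a hydrogen is among the atoms whose bonds form or break, as in 79 of 100 pairs of this kind; here every pair of the kind is counted, whichever step leads, and only the two zero-point steps are compared. The modes above 2,500 cm-1 are the stretches of the bonds to hydrogen; in the second reaction the hydrogen whose bond breaks has no such stretch at the saddle point, and that stretch's zero-point energy comes off the barrier; all other modes together take back 3.5 kcal/mol of the 4.7 kcal/mol that the modes above 2,500 cm-1 put between the two zero-point steps.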